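What could the forecaster see, and what was hidden from it? It saw the structures, the bonds that change, the level of theory and the medium; it saw no number of the calculation. The step as drawn is `CC1([CH2:7][N:5](C)[CH2:6][CH3:8])OO1>>CC1(/[CH:7]=[N:5]/C)OO1.[CH2:8]=[CH2:6].[H][H]`. On the left stands a tertiary amine: N5 bears a methyl group, an ethyl group made of C6 and C8, and the methylene carbon C7, which is joined to a three-membered ring of one carbon and two oxygens. On the right stand three pieces: `C/[N:5]=[CH:7]/C1(C)OO1`, `[CH2:8]=[CH2:6]` and `[H][H]`. Read off the drawing, C8-H8, C6-N5 and C7-H7 break, and H7-H8 forms. C6-C8 rises to a double bond, and so does C7-N5. The reacting atoms H7, C7, N5, C6, C8 and H8 form a ring of six atoms at the transition state.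

None of that says how high the step stands, how long these bonds are at the saddle point, or where on the path the saddle point lies. Those three questions went to the forecaster. The forecaster reasoned that the barrier would have to pay for three bonds stretched at once, and it reasoned that the nascent bond between the two hydrogens would be a poor acceptor of the developing overlap. The forecaster guessed one figure for that barrier. The forecaster expected C6-N5 to be the longest and most advanced break, since it pictured the loss of ethylene as a stretch close to heterolysis that the forming double bonds would assist. It expected C8-H8 to be less stretched, and it reasoned that H7-H8 would form late along the path. The forecaster concluded that the transition state would be central, with bonds partly broken and products not yet shaped.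

Each of these ideas now needs a number. Before any height can be weighed, its terms need fixing: unless something else is named, an energy here is an electronic energy at M06-2X/def2-TZVP on geometries from B3LYP-D3(BJ)/def2-SVP in the gas phase, and a barrier is counted from the minimum at the reactant end of the path. Where does the path finish relative to its start? The calculation arrives at a reaction energy of 49.6 kcal/mol in electronic energy between the minima at the two ends of the path at M06-2X/def2-TZVP//B3LYP-D3(BJ)/def2-SVP in the gas phase. And how high is the climb itself? The calculation gives a barrier in electronic energy above the minimum at the reactant end of the path at M06-2X/def2-TZVP//B3LYP-D3(BJ)/def2-SVP in the gas phase that comes to 91.4 kcal/mol. The blind forecast of 66.0 kcal/mol for the barrier in electronic energy above the minimum at the reactant end of the path at M06-2X/def2-TZVP//B3LYP-D3(BJ)/def2-SVP in the gas phase lies 25.4 kcal/mol under the calculated value.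

What has to be known next is the shape of the saddle point, one bond at a time. For the bond that gives up H8, the optimised path starts from C8-H8 measuring 1.10 Å at the reactant end of the path and arrives at C8-H8 measuring 1.53 Å at the transition state. The forecast of 1.45 Å for C8-H8 is 0.08 Å shorter than the calculated value and counts as a hit.

The next length to ask about joins nitrogen to the ethyl group. Here the structures hold C6-N5 measuring 1.46 Å at the reactant end of the path and C6-N5 measuring 2.23 Å at the transition state. The forecast of 2.05 Å for C6-N5 is 0.18 Å shorter than the calculated value.

Two lengths remain open, both at the hydrogens. On C7 the calculation shows C7-H7 measuring 1.11 Å at the reactant end of the path and C7-H7 measuring 1.59 Å at the transition state. The new bond appears as H7-H8 measuring 0.91 Å, with H7-H8 measuring 0.76 Å at the product end of the path.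

How much of each bond is present at the saddle point needs a second measure: by bond order is meant the Wiberg bond order in the IAO basis, by charge the IAO charge, at B3LYP-D3(BJ)/def2-SVP. The three bonds that break show a bond order of 0.33 for C8-H8 at the transition state, a bond order of 0.32 for C6-N5 and a bond order of 0.29 for C7-H7. The other three stand at a bond order of 0.55 for H7-H8, a bond order of 1.57 for C6-C8 and a bond order of 1.58 for C7-N5.

Has charge moved at the atoms around the departing hydrogen? At C7 the calculation records -0.16 e on C7 at the reactant end of the path and -0.04 e on C7 at the transition state. At the hydrogen itself it records 0.11 e on H7 at the reactant end of the path and -0.01 e on H7 at the transition state.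

Does the path break into separate events? Along the path the bonds change in one stage, and along the path C7-H7 and C8-H8 change together. How far have the changes come at the saddle point? H7-H8 stands at 56% of its change in bond order at the transition state, and at the transition state, C8-H8, C6-N5 and C7-H7 are about equally far along. On average the four forming and breaking bonds stand at 64% of their change in bond order at the transition state. Where, then, does the saddle point lie on the path? The blind forecast that the transition state would be central does not hold: the saddle point is late.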